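The fused ring pair with its carbamate, the methyl on the ring nitrogen, the piperidine ring with its phenyl group and every bond of the chain stay the same on both sides of the step. `c1ccc(cc1)C1CCN(CC1)[CH2:5][CH2:7][C:4]([NH:3][c:6]1ccc2n(c(oc2c1)=O)C)=[O:2]` We watch C4-N3, the link between the carbonyl carbon and the nitrogen carrying H3 and the aryl ring. The step is a turn around the carbon-nitrogen bond in an N-aryl amide. We want figures for this turn, and all of them have the same origin. The origin of the coordinates and energies is OrbMol v2 (a neural network potential). First, though, we retell a blind forecast.

Given the drawing, the type of step and a note on the start, and no number, the forecaster took C4-N3 for an amide bond with partial double character, the lone pair on N3 feeding into the carbonyl C4-O2. Turning the bond broke that overlap, the forecaster reasoned, leaving N3 pyramidalised at the saddle and the axis stretched. The aryl group already drew on the same lone pair and the electron-poor carbamate pulled a little harder, which put the barrier below that of a simple alkyl amide, at an anilide-like value. The start looked like the usual trans arrangement, with C6 syn to O2 and H3 pointing along the chain, where it could reach the basic piperidine nitrogen through a hydrogen-bonded ring via C7 and C5. The forecaster saw that contact lost on rotation, which lifted both the barrier and the end energy. The end form pressed the aryl ring against the C7 methylene, turning it out of the amide plane and costing its conjugation and the favourable contact of a ring hydrogen with O2. The forecaster therefore placed the end form clearly uphill and the barrier somewhat above the anilide value.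

Now we turn to the calculation. C6 and H3 trade places: C6 is on the side of O2 in the first minimum, H3 in the second minimum. In the first minimum the torsion O2-C4-N3-H3 is about 180°, at the saddle point 64°, in the second minimum about 0°. The torsion angle O2-C4-N3-C6 reads -63° in the transition state, against about 0° in the first minimum and about -170° in the second minimum. At the transition state both groups on N3 lean toward O2, one on each face of the carbonyl plane. We pause on the origin of these figures. OrbMol v2 stands in for ωB97M-V/def2-TZVPD. What does the axis do? C4-N3 reads 1.45 Å at the saddle point, against 1.37 Å in the first minimum and 1.37 Å in the second minimum. On the axis at the saddle point the forecaster named 1.44 Å, which is 0.01 Å too short. What happens at the nitrogen and the carbonyl? The angle sum at N3 reads about 335° in the transition structure, against 360° in the first minimum and 360° in the second minimum. C4-O2 goes from 1.22 Å through 1.20 Å at the saddle point to 1.22 Å. What else moves? A turn about C6-N3 comes with the motion. C4-C7 turns as well on the way. In the first minimum the dihedral angle N3-C4-C7-C5 is about 140°, at the saddle point 176°, in the second minimum about -105°. C4-C7 is 1.52 Å in the first minimum, 1.50 Å in the transition structure and 1.51 Å in the second minimum. How tall is the barrier? The measure is gas-phase electronic energy, from the starting form. We find a saddle point 17.3 kcal/mol above the start. The path was followed from one starting conformer. On the barrier the forecaster gave 17.0 kcal/mol, which is 0.3 kcal/mol too low. Counted from the start, the final form is 4.8 kcal/mol higher. That leaves a barrier of 12.5 kcal/mol for the way back. The guess of 4.0 kcal/mol for the end minus the start lay 0.8 kcal/mol too low. One path remains on the board. Just one of the two ways over the top was followed.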